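Let us start with what is drawn on the board. One molecule is `C[CH:2]=[O:9]`: C2 carries a methyl group and one hydrogen, and it is doubly bonded to O9. The other is `C[C:3]1([CH3:4])O[CH2:7]1`, a ring of three atoms: an oxygen, the methylene carbon C7, and C3. C3 bears two methyl groups, and we label one of them C4, with H4 as one of its hydrogens. The product we are heading for is `C[CH:2]([OH:9])[CH2:7]O[C:3](C)=[CH2:4]`.

Now we go through the bonds by comparing both sides. C7 ends up attached to C2, so C7-C2 forms. C7 is detached from C3 but stays on the ring oxygen, so C3-C7 breaks and the small ring opens at its carbon-carbon edge. H4 leaves the methyl carbon, meaning C4-H4 breaks, and it arrives on the carbonyl oxygen, where H4-O9 forms. What is left behind adjusts as drawn: C3-C4 rises to a double bond, and C2-O9 drops to a single bond. We end with an enol ether on one end and a secondary alcohol on the other.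

Trace the atoms round: C2, O9, H4, C4, C3, C7, and back to C2. At the saddle point the reacting atoms form a ring of six atoms.

The saddle point and the minima on both sides were optimised once, and every other level is a single point on those geometries. Before any energy goes on the board we fix our convention: the level is B3LYP-D3(BJ)/def2-SVP in the gas phase and the energies are given in electronic energy, unless something else is named; a barrier is counted from the separated molecules.

What do we want to know? How does the barrier of this step differ when we go to each of the other levels? And what is the part of the dispersion term?

We begin with the dispersion term: at B3LYP-D3(BJ)/def2-SVP, in electronic energy, the D3(BJ) dispersion term lowers the barrier, counted from the separated molecules, by 6.0 kcal/mol. Next in our order of levels, set against B3LYP-D3(BJ)/def2-SVP, M06-2X/def2-TZVP//B3LYP-D3(BJ)/def2-SVP raises the barrier, counted from the separated molecules, by 5.0 kcal/mol, both in electronic energy in the gas phase. For the remaining level, set against B3LYP-D3(BJ)/def2-SVP, ωB97M-V/def2-TZVP//B3LYP-D3(BJ)/def2-SVP raises the barrier, counted from the separated molecules, by 6.0 kcal/mol, both in electronic energy in the gas phase.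

How high, then, is the barrier itself at each level? Written out for this one saddle point, the barrier in electronic energy above the separated molecules in the gas phase, always with the saddle point and the minima on both sides as optimised at B3LYP-D3(BJ)/def2-SVP, comes to 52.5 kcal/mol at B3LYP-D3(BJ)/def2-SVP, 58.5 kcal/mol at B3LYP/def2-SVP, 57.5 kcal/mol at M06-2X/def2-TZVP and 58.5 kcal/mol at ωB97M-V/def2-TZVP.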